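`n1[c:8]([n:4]nn1C)-[c:7]1[c:10]([cH:9]ccc1)-[c:6]1[o:5]c2c([c:2]1[Br:3])cc(cc2)Cn1c(C(O)=O)c(nc1CCCC)Cl`
`O(C)c1cc(cc(c1OC)OC)C(=O)c1[c:13]([n:18]([n:11]c1)-[c:17]1[cH:14]ccc[c:16]1[Br:15])[NH2:12]`

Rings first: a benzofuran holds a benzene ring on its furan carbon C6, through the bond C10-C6, and that benzene ring carries a methyl tetrazole at C7, attached through the tetrazole carbon C8. A methylene link on the benzo half of the benzofuran leads out to an imidazole with butyl, chloro and carboxylic acid groups. Here it is: `n1[c:8]([n:4]nn1C)-[c:7]1[c:10]([cH:9]ccc1)-[c:6]1[o:5]c2c([c:2]1[Br:3])cc(cc2)Cn1c(C(O)=O)c(nc1CCCC)Cl`, case A. The partner is a pyrazole whose nitrogen N18 holds a benzene ring at C17, and a trimethoxybenzoyl group sits on the pyrazole carbon beside C13. Drawn out: `O(C)c1cc(cc(c1OC)OC)C(=O)c1[c:13]([n:18]([n:11]c1)-[c:17]1[cH:14]ccc[c:16]1[Br:15])[NH2:12]`, case B. The neural network potential OrbMol v2 produced the structures and energies. Both axes tie a benzene ring to an aromatic ring containing a heteroatom, and both have a bromine, a hydrogen and a bare ring heteroatom among the flanking positions. Each shows a biaryl-type turn through the plane. The differences start at the axis atoms: C10-C6 runs carbon to carbon, while N18-C17 runs nitrogen to carbon. The bromine sits on the benzofuran in the first and on the benzene ring in the second, and the remaining flanking position holds a tetrazole in the first against an amino group in the second. The molecules differ in more than the groups beside the axis. The imidazole arm and the trimethoxybenzoyl group sit far from either axis. Take the carbon-to-carbon axis first. Around C10-C6 of case A, C2 bears a bromine, O5 is bare, C7 bears an aryl ring and C9 bears a hydrogen. At the top C7 of case A faces O5 and C9 faces C2. That pairing puts the tetrazole on the oxygen edge and the bromine on the hydrogen edge. At the top the twist of one ring against the other of case A comes to 1°; it is about 60° at the outset and about 55° at the finish. At the top, where C7 of case A meets O5, C8···O5 is down to 2.59 Å. Where C9 of case A passes C2, the nearest approach is H9···Br3 at 2.56 Å. C10-C6 of case A stays at 1.47 Å throughout. A turn about C7-C8 of case A comes with the motion. Now the energies. Gas-phase electronic energy is meant, measured from the starting form. The climb peaks at a saddle point 6.5 kcal/mol above the start for case A. A single starting conformer stands behind each barrier. End minus start of case A comes to 0.8 kcal/mol, and the two count as level. Each molecule has a single located saddle point here, and more may exist. On to the nitrogen-to-carbon axis. Of the four atoms beside the axis of case B, C13 bears an amino group, N11 is bare, C16 bears a bromine and C14 bears a hydrogen. At the top C13 of case B faces C14 and N11 faces C16. Here the amino group meets a ring hydrogen, and the bromine meets a bare nitrogen. The twist about N18-C17 of case B moves from about 75° through 8° at the top to about 70°. On the edge where C13 of case B faces C14, the closest contact at the top is H12···H14 at 1.77 Å. Where N11 of case B passes C16, the nearest approach is N11···Br15 at 2.90 Å. N18-C17 of case B is 1.42 Å at the outset, 1.43 Å at the top and 1.42 Å at the finish. This turn comes with a 14.2 kcal/mol barrier for case B. The potential imitates ωB97M-V in def2-TZVPD. The end minus the start of case B comes to 0.0 kcal/mol, and the two count as level. Side by side, the tetrazole-and-oxygen edge of case A stands against the amino-and-hydrogen edge of case B, with bromine on the other edge in both. From case A to case B the barrier goes up by 7.7 kcal/mol.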